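Look at `C[C:2](=O)[N:4](C)[C:6](O)=[O:5]` as drawn. N4 carries three carbon groups: a methyl group, the acetyl carbon C2 and the carboxyl carbon C6. C2 bears a methyl group and its own carbonyl oxygen. C6 bears a hydroxyl group and the carbonyl oxygen O5. The product is `C[C:2](=O)[O:5]/[C:6](O)=[N:4]/C`, in which the acetyl group sits on O5 and N4 keeps only its methyl group and C6.

The bookkeeping is short. C2-N4 breaks. C2-O5 forms. C6-N4 rises to a double bond, and C6-O5 drops to a single bond. The acetyl group thus moves from nitrogen to the oxygen two atoms away, with C6 as the atom in between. At the saddle point the reacting atoms C2, N4, C6 and O5 form a ring of four atoms.

The saddle point and the minima on both sides of it were optimised at B3LYP-D3(BJ)/def2-SVP in the gas phase. The other levels are single points on those same structures.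

Two questions are open for anyone who wants to quote a number for this acyl shift. How high is the climb from the starting acid to that four-membered saddle point? And how far does the number move when the level changes while the structures stay as they are?

A word on conventions comes in here: energies are given in electronic energy at B3LYP-D3(BJ)/def2-SVP in the gas phase, unless something else is named, and a barrier is counted from the minimum at the reactant end of the path.

The shifts come ahead of the absolute values. Take the level that keeps the basis set of the optimisation: going from B3LYP-D3(BJ)/def2-SVP to B3LYP/def2-SVP//B3LYP-D3(BJ)/def2-SVP, in electronic energy in the gas phase, moves the barrier, counted from the minimum at the reactant end of the path, by 0.8 kcal/mol, which counts as about the same. Next comes the level that changes in name and in basis set alike: going from B3LYP-D3(BJ)/def2-SVP to ωB97M-V/def2-TZVP//B3LYP-D3(BJ)/def2-SVP, in electronic energy in the gas phase, lowers the barrier, counted from the minimum at the reactant end of the path, by 1.1 kcal/mol.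

Now the barriers themselves, in the same order of levels. For the level of the optimisation the calculation gives a 44.9 kcal/mol barrier in electronic energy above the minimum at the reactant end of the path at B3LYP-D3(BJ)/def2-SVP in the gas phase. The next single point gives a 44.1 kcal/mol barrier in electronic energy above the minimum at the reactant end of the path at B3LYP/def2-SVP//B3LYP-D3(BJ)/def2-SVP in the gas phase. The remaining single point gives a 43.8 kcal/mol barrier in electronic energy above the minimum at the reactant end of the path at ωB97M-V/def2-TZVP//B3LYP-D3(BJ)/def2-SVP in the gas phase.

What does the product side look like? The calculation gives a reaction energy of 29.0 kcal/mol in electronic energy between the minima at the two ends of the path at B3LYP-D3(BJ)/def2-SVP in the gas phase. The next level in the row yields a reaction energy of 27.8 kcal/mol in electronic energy between the minima at the two ends of the path at B3LYP/def2-SVP//B3LYP-D3(BJ)/def2-SVP in the gas phase. The third level in the row yields a reaction energy of 27.3 kcal/mol in electronic energy between the minima at the two ends of the path at ωB97M-V/def2-TZVP//B3LYP-D3(BJ)/def2-SVP in the gas phase.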